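Bonds to make in `C[C:1](C)=[N+:5]=[N-:6].CC[C:4]#[C:3]C>>CC[C:4]1=[C:3](C)[N:6]=[N:5][C:1]1(C)C`: C1-C4 and N6-C3. Those two close a ring of five atoms: C1, N5, N6, C3 and C4. C1-N5 drops to a single bond, and C4-C3 goes from a triple bond to a double bond as drawn.

`C[C:1](C)=[N+:5]=[N-:6]` is the same molecule in both reactions, with C1 and the terminal nitrogen N6 as the two ends that take up the new bonds. The other molecule carries the one change. In `C[C:3]#[C:4]CC`, C3 bears a methyl group and C4 an ethyl group. In `C[C:3]#[C:4]C(F)(F)F`, C3 bears the same methyl group and C4 a trifluoromethyl group. The varied group sits directly on C4, an atom of the triple bond and the one that takes C1-C4. C3, next door, takes N6-C3.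

Open points: what does the swap do to the barrier? What happens at C4, and at C3 one atom along, at the transition state? Do the two new bonds come along any differently?

For the energies, unless the sentence names something else, read every energy as electronic energy at ωB97M-V/def2-TZVP on geometries from B3LYP-D3(BJ)/def2-SVP in the gas phase and every barrier as measured from the separated molecules. In the calculation, from the ethyl member to the trifluoromethyl member the barrier in electronic energy above the separated molecules at ωB97M-V/def2-TZVP//B3LYP-D3(BJ)/def2-SVP in the gas phase goes down by 7.2 kcal/mol, from 15.4 kcal/mol to 8.2 kcal/mol.

Now the transition states, and for them by bond order is meant the Wiberg bond order in the IAO basis, by charge the IAO charge, at B3LYP-D3(BJ)/def2-SVP. The transition state is early in both members. How far have C1-C4 and N6-C3 come in each member, how evenly, and what charge do C1 and N6 carry? The two members are about the same in the mean share of their change in bond order that the two forming bonds have made, the charge on C1, the charge on N6 and the synchronicity, all at the transition state.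

Next, the two carbons of the triple bond, starting at C4, the atom that carries the group. The calculation finds that the charge on C4 at the transition state of the trifluoromethyl member, -0.19 e, is more negative than that at the transition state of the ethyl member, -0.11 e. One atom along, at C3, the charge on C3 at the transition state of the trifluoromethyl member, 0.01 e, is more positive than that at the transition state of the ethyl member, -0.07 e.

Then where the step ends. Both products are drawn with the ring closed, a carbon-carbon double bond between C3 and C4 and a nitrogen-nitrogen double bond between N5 and N6. For these two products, the reaction energy in electronic energy between the separate, relaxed molecules of the two sides at ωB97M-V/def2-TZVP//B3LYP-D3(BJ)/def2-SVP in the gas phase for the trifluoromethyl member, -63.4 kcal/mol, is lower than that for the ethyl member, -59.0 kcal/mol.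

Beside the first pair of barriers I keep a second computed pair: the barrier in electronic energy above the separated molecules at B3LYP-D3(BJ)/def2-SVP in the gas phase for the ethyl member, 12.6 kcal/mol, is higher than that for the trifluoromethyl member, 4.5 kcal/mol.

Which of the charges at the transition state goes with the barrier in this pair?

In this pair the lower barrier in electronic energy above the separated molecules at ωB97M-V/def2-TZVP//B3LYP-D3(BJ)/def2-SVP in the gas phase goes with the more positive charge on C3 at the transition state.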